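The bonds to be made and broken stand in the drawing `C[C:9](C)([C:3](N)=O)[CH2:4][O:1]N>>C[C:9](C)=[CH2:4].N[O:1][C:3](N)=O`: C3-O1 is the one made, C9-C3 and C4-O1 are the two broken. A class here gathers steps in which the same bonds change; in this step a carbon-oxygen bond forms, a carbon-carbon bond breaks, a carbon-oxygen bond breaks and a carbon-carbon single bond becomes a double bond; its fellow members are steps that start from one molecule, from two public data sets, recomputed here. The class takes in which changing bonds share an atom and leaves out all else in a structure; in size the members go up to 10 non-hydrogen atoms. The reactant is an open chain, and its centre is C9, a quaternary carbon that carries two methyl groups, the carbonyl carbon C3 and the methylene carbon C4. C3 belongs to a primary amide: besides C9 it bears a doubly bonded oxygen and an amino group. C4 carries two hydrogens and is bonded to O1. O1 is the oxygen of an aminooxy group, with a nitrogen as its other neighbour. The path from O1 to C3 runs through C4 and C9. At the saddle point the reacting atoms form a ring of four atoms. Two molecules come out of the one. The first is isobutene, where C9-C4 rises to a double bond, leaving C4 as a terminal methylene end. The second is a carbamate: C3 now bears O1 where it bore C9, and O1 stands between the carbonyl carbon and the amino nitrogen. Electronic energies in the gas phase, barriers from the minimum at the reactant end of the path; both levels on geometries from B3LYP-D3(BJ)/def2-SVP. The barrier of this step: 64.7 kcal/mol at B3LYP-D3(BJ)/def2-SVP; 70.9 kcal/mol at ωB97M-V/def2-TZVP; the move, +6.2 kcal/mol. Of its class 343 steps are computed alike: for them that move has a median of +3.6 kcal/mol, and eight of ten lie between +0.9 kcal/mol and +6.6 kcal/mol: this step lies inside that span. What carries over to a next step computed alike is the barrier at B3LYP-D3(BJ)/def2-SVP plus the class's median, with an allowance of 3.0 kcal/mol, as an estimate of the barrier at ωB97M-V/def2-TZVP: the sum lay that near in eight of ten or more of the steps counted. Taken as it is, this step's barrier at B3LYP-D3(BJ)/def2-SVP misses the one at ωB97M-V/def2-TZVP by 6.2 kcal/mol; the sum with the median, 68.3 kcal/mol, is 2.6 kcal/mol off, within the allowance. This step is one of the 343 steps counted.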